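`C=C/[CH:6]=[CH:1]\[CH:3]=[CH:9]/[CH2:2]c1ccc(C)cc1>>C=C[CH2:6]/[CH:1]=[CH:3]\[CH:9]=[CH:2]\c1ccc(C)cc1`

`C=C/[CH:6]=[CH:1]\[CH:3]=[CH:9]/[CH2:2]C1CCC1>>C=C[CH2:6]/[CH:1]=[CH:3]\[CH:9]=[CH:2]\C1CCC1`

As drawn, from left to right, either reaction is a [1,5]-sigmatropic hydrogen shift.

Both reactions share one reacting frame: an open chain of seven carbon atoms with three conjugated double bonds. A terminal vinyl group is attached to C6, the double bonds C1-C6 and C9-C3 continue the chain, and the saturated carbon C2 closes it at the other end, bearing H2 and a second hydrogen. In both reactions the H2-C6 bond forms and the H2-C2 bond breaks. Along the chain, C1-C6 drops to a single bond, C3-C1 rises to a double bond, C9-C3 drops to a single bond and C2-C9 rises to a double bond. The vinyl group stays as drawn. The one group changed from member to member stands on C2 itself, an atom that loses a bond. In the 4-methylphenyl member this group is a six-membered carbon ring bearing a methyl group opposite its point of attachment; in the cyclobutyl member it is a saturated four-membered carbon ring, attached through one ring carbon. Each product has C6 as a saturated carbon holding the vinyl group and the former H2, with C3-C1 and C2-C9 as a conjugated pair of double bonds and the changed group on C2.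

Either member's barrier starts from the reactant at its lowest located minimum; gaps of 1.0 kcal/mol or less are left uncalled; the barriers are given at B3LYP-D3(BJ)/def2-SVP, in the gas phase, all of them; both kinds of energy are computed on one set of geometries, optimised at B3LYP-D3(BJ)/def2-SVP, with the harmonic frequencies from there; the free energies are for 298.15 K, each molecule taken as an ideal gas at 1 atm.

In electronic energy one finds a barrier of 35.9 kcal/mol for the 4-methylphenyl member and of 39.7 kcal/mol for the cyclobutyl member: the two lie 3.8 kcal/mol apart, and the 4-methylphenyl member has the lower barrier.

In free energy the barrier is 33.0 kcal/mol for the 4-methylphenyl member and 37.6 kcal/mol for the cyclobutyl member: the 4-methylphenyl member has the lower barrier, by 4.6 kcal/mol.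

The change from electronic energy to free energy moves the 4-methylphenyl member's barrier by -2.9 kcal/mol and the cyclobutyl member's by -2.1 kcal/mol; the gap between the two, counted as the cyclobutyl member's barrier less the 4-methylphenyl member's, changes from +3.8 kcal/mol to +4.6 kcal/mol, by 0.8 kcal/mol.

Across 243 counted pairs of 139 reactions in this class, the median size of a barrier's move is 1.7 kcal/mol, that of a gap's move 0.3 kcal/mol; 0.7 kcal/mol or less is the move of eight gaps in ten; the order that is called in electronic energy, in 113 pairs, stands in free energy in 102, is turned round in none and is too close to call in 11; this pair is among those counted.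

Should a further pair of this class come up, the estimate of the gap in free energy is the gap in electronic energy, to within 0.7 kcal/mol in eight cases of ten; a single barrier is another matter: its median move, 1.7 kcal/mol, is at least twice the gap's, 0.3 kcal/mol; none of these numbers says how accurate the harmonic treatment is.

The gap of this pair moves by 0.8 kcal/mol, which lies beyond the 0.7 kcal/mol that covers eight cases of ten; the order of the two holds, with the 4-methylphenyl member the lower in electronic energy as in free energy.

How often such an estimate holds was counted on some computed cases of the class; for further cases it may hold less often.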